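On seeing `CO[C@:3]12[CH:6]=[CH:9][C@H:8]([CH2:4][CH2:2]1)[C:10](C#N)=[C:7]2C#N>>CO[c:3]1[cH:6][cH:9][cH:8][c:10](C#N)[c:7]1C#N.[CH2:4]=[CH2:2]` the forecaster thought first of the ring left behind, which should end with a third double bond while a small, stable alkene goes free. The step drawn here, read from left to right, is a retro-Diels-Alder loss of an alkene from a bicyclooctadiene to an arene.

The reactant is a bicycle with two bridgeheads, C3 and C8, joined by three two-carbon bridges. One bridge runs through C6 and C9 and another through C7 and C10, and each of these two carries a drawn double bond. The third bridge consists of the methylene carbons C2 and C4, with C2 bonded to C3 and C4 bonded to C8. C3 carries the methoxy group, C8 carries a hydrogen, and C7 and C10 each carry a cyano group. C3-C2 and C8-C4 break, C4-C2 rises to a double bond, and the six atoms C3, C6, C9, C8, C10 and C7 stay behind as one ring.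

The forecaster reasoned that the new ring double bond and the release of the alkene would make the step strongly favourable. One molecule splitting into two should favour the products further in free energy. With the product side so strongly favoured, the saddle point should come while both breaking bonds keep substantial residual bonding. The forecaster concluded that the transition state would be early. For the two distances the forecaster looked to the substituents. It reasoned that the oxygen lone pair of the methoxy group could donate into an electron deficiency developing at C3 as C3-C2 stretched. It also reasoned that the cyano group on C7 could accept electron density on the other side. C3-C2 was therefore expected to be the bond lengthened most. The forecaster argued that C8 carried only a hydrogen and that C4 was a plain methylene, so C8-C4 should stay the shorter bond at the saddle point. For the height of the barrier the forecaster reasoned from the parent fragmentation. The gain of the third ring double bond should put the barrier below that of a retro-cycloaddition lacking such a gain, and the donor and acceptor groups should lower it and polarize it further.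

The first question for the calculation is how high the climb is. What follows is free energy (harmonic, 1 M) at ωB97M-V/def2-TZVP on geometries from B3LYP-D3(BJ)/def2-SVP in the gas phase, with each barrier counted from the minimum at the reactant end of the path, wherever nothing else is named. The calculation gives a barrier that comes to 29.9 kcal/mol above the minimum at the reactant end of the path, in free energy (harmonic, 1 M) at ωB97M-V/def2-TZVP//B3LYP-D3(BJ)/def2-SVP in the gas phase. The blind forecast of 30.0 kcal/mol for the barrier in free energy (harmonic, 1 M) above the minimum at the reactant end of the path at ωB97M-V/def2-TZVP//B3LYP-D3(BJ)/def2-SVP in the gas phase came out 0.1 kcal/mol too high, which counts as a hit. The step as a whole carries a -11.9 kcal/mol reaction energy between the minima at the two ends of the path, in free energy (harmonic, 1 M) at ωB97M-V/def2-TZVP//B3LYP-D3(BJ)/def2-SVP in the gas phase.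

The geometry of the saddle point comes next. The reactant end supplies the baseline, with C3-C2 at 1.58 Å at the reactant end of the path and C8-C4 at 1.57 Å. The optimised saddle point has C3-C2 at 2.15 Å at the transition state. The forecast of 2.35 Å for C3-C2 came out 0.20 Å too long. The companion bond appears as C8-C4 at 2.01 Å. The forecast of 2.05 Å for C8-C4 came out 0.04 Å too long, which counts as a hit.

The bonds are followed through their orders as well, and by bond order is meant the Wiberg bond order in the IAO basis, by charge the IAO charge, at B3LYP-D3(BJ)/def2-SVP. The saddle point has C3-C2 with a bond order of 0.42 at the transition state and C8-C4 with a bond order of 0.52. The departing bridge has C4-C2 with a bond order of 1.40. Around the first bridgehead of the ring stand C3-C6 with a bond order of 1.16 and C3-C7 with a bond order of 1.12. Around the second stand C9-C8 with a bond order of 1.18 and C8-C10 with a bond order of 1.15. The two ring bonds drawn double in the reactant appear with C6-C9 with a bond order of 1.68 and C10-C7 with a bond order of 1.48.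

How far have the two breaking bonds come? C3-C2 has covered 55% of the way to its product bond order, and C8-C4 has covered 46% of the way to its product bond order. On average the two breaking bonds stand at 50% of their change in bond order, with a synchronicity of 0.90 at the transition state. Along the path the bonds change in one stage. The blind forecast that the transition state would be early does not hold: this is a central transition state.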